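The forecaster could see the two drawn reactants, the drawn product, the bonds that change, the level and the medium; no energy, no length and no bond order of the calculation was available to it. As for names, partner A is `CC(=O)[CH:6]=[N+:4]=[N-:5]`, which bears N4, N5 and C6, and partner B is `[CH2:2]=[C:3](C)COC`, which bears C2 and C3. In partner A the carbon C6 bears a hydrogen and an acetyl group and is joined to N4, which in turn is joined to the terminal nitrogen N5; as drawn, N4 carries a formal positive charge and N5 a formal negative one. In partner B the methylene carbon C2 is doubly bonded to C3, and C3 bears a methyl group and a methoxymethyl group. The product `COC[C@:3]1(C)[CH2:2][N:5]=[N:4][C@@H:6]1C(C)=O` is a five-membered ring. Two new bonds close it: C6-C3 forms, and N5-C2 forms. Within the ring C3-C2 drops to a single bond, and C6-N4 drops to a single bond as well. The reacting atoms form a ring of five atoms at the saddle point, with the acetyl carbonyl group and the reacting C6-N4 double bond in the arrangement that is called s-trans.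

From these structures the forecaster reasoned toward a barrier. It reasoned that the acetyl group would pull electron density out of partner A and leave its carbon end a weaker nucleophile. The forecaster judged the alkene, with two alkyl-type groups on C3, to be only mildly rich in electrons. The forecaster concluded that the two partners were not strongly matched, so that the barrier should be neither small nor large. The two groups on C3 were expected to add something to it.

For the geometry, the forecaster assumed that the carbon-carbon bond would run ahead of the carbon-nitrogen bond. C6-C3 should therefore be the shorter contact at the saddle point, and N5-C2 was expected to trail it at a longer distance. The forecaster pictured both contacts as still distant from their final lengths and the alkene as only partly pyramidalised. The forecaster concluded from this that the transition state would lie in the middle of the path.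

The calculated geometry comes next. The optimised saddle point carries a single imaginary frequency of 447i cm-1, and it shows C6-C3 measuring 2.27 Å at the transition state. On the carbon-carbon contact, the forecast of 2.25 Å for C6-C3 was 0.02 Å too short, which counts as a hit. For scale, the same contact appears as C6-C3 measuring 1.57 Å at the product end of the path. The other new bond appears as N5-C2 measuring 2.12 Å at the transition state. The forecast of 2.55 Å for N5-C2 was 0.43 Å too long. In the closed ring the calculation has N5-C2 measuring 1.48 Å at the product end of the path. The motion along the imaginary mode is divided between the two contacts: C6-C3 makes up 54% of the stretching of the two forming bonds in the imaginary mode, and N5-C2 makes up 46% of the stretching of the two forming bonds in the imaginary mode.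

Lengths say where the atoms stand; bond orders say how much bonding has been made. A convention is needed here: by bond order is meant the Wiberg bond order in the IAO basis, by charge the IAO charge, at B3LYP-D3(BJ)/def2-SVP. The saddle point has C6-C3 with a bond order of 0.34 at the transition state and N5-C2 with a bond order of 0.39. The bonds that give up order appear as C6-N4 with a bond order of 1.22, C3-C2 with a bond order of 1.49 and N4-N5 with a bond order of 2.25. Set against the product values, C6-C3 has covered 36% of the way to its product bond order, and N5-C2 has covered 39% of the way to its product bond order. On the relation of the two, N5-C2 and C6-C3 are about equally far along at the transition state. On average the two forming bonds stand at 38% of their change in bond order at the transition state, and the path has a single stage. Regarding the place of the saddle point on the path, the blind forecast that the transition state would be central does not hold: this is an early transition state.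

The question of charge flow between the partners is answered by a net charge of -0.01 e on partner A at the transition state and a net charge of 0.01 e on partner B at the transition state. Among the frontier orbitals, the gap from the HOMO of partner B to the LUMO of partner A at B3LYP-D3(BJ)/def2-SVP, 4.9 eV, is smaller than the gap from the HOMO of partner A to the LUMO of partner B at B3LYP-D3(BJ)/def2-SVP, 7.0 eV.

What remains is the energy. For what follows, energies are given in electronic energy at B3LYP-D3(BJ)/def2-TZVP//B3LYP-D3(BJ)/def2-SVP in the gas phase, unless something else is named, and a barrier is counted from the complex of the two partners. Ring closure comes with a reaction energy of -10.8 kcal/mol in electronic energy between the minima at the two ends of the path at B3LYP-D3(BJ)/def2-TZVP//B3LYP-D3(BJ)/def2-SVP in the gas phase. The climb to the saddle point is a barrier in electronic energy above the complex of the two partners at B3LYP-D3(BJ)/def2-TZVP//B3LYP-D3(BJ)/def2-SVP in the gas phase that comes to 25.6 kcal/mol. Against that height, the blind forecast of 20.0 kcal/mol for the barrier in electronic energy above the complex of the two partners at B3LYP-D3(BJ)/def2-TZVP//B3LYP-D3(BJ)/def2-SVP in the gas phase was 5.6 kcal/mol too low. For steps of this kind the more reliable ωB97M-V/def2-TZVP puts the reaction energy about 12 kcal/mol lower than B3LYP-D3(BJ)/def2-TZVP does, which would make it about -23 kcal/mol for this step.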